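Student: In `[CH2:6]=[S+:4][O-:1].O=C(C(F)(F)F)[C:7]1=[CH:2]CCC1>>O=C(C(F)(F)F)[C@:7]12CCC[C@H:2]1[CH2:6][S:4][O:1]2`, which bonds have to change, and how does the change run along the path from the two partners to the new ring?

Tutor: Start with the bonds that have to be made, C6-C2 and O1-C7. Neither exists in the drawn partners. C6 is the methylene end of `[CH2:6]=[S+:4][O-:1]`, and O1 is its oxygen atom; each of them is joined to S4. C2 and C7 are the two carbons of the ring double bond in `O=C([C:7]1=[CH:2]CCC1)C(F)(F)F`. In the drawn product, C6-S4 drops to a single bond, and C2-C7 drops to a single bond. As drawn, from left to right, this step is a 1,3-dipolar cycloaddition of a sulfine (a thiocarbonyl oxide) to an alkene. The group on the reacting carbon of the ring sits under the dipole's middle atom, and the ring that holds the reacting double bond points away from that atom.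

Now read the rest of the drawing with me. S4 bears the formal positive charge and O1 the formal negative charge. C2 carries one hydrogen atom. C7 carries the carbonyl group with its trifluoromethyl group, and that carbonyl group keeps its bonds as drawn. Both C2 and C7 belong to a ring of five carbon atoms. In the drawn product, O1, C7, C2, C6 and S4 make a new ring of five atoms, and that ring shares C2-C7 with the old one.

From here on the calculation takes over from the drawing. For the numbers, the level is B3LYP-D3(BJ)/def2-SVP in the gas phase and the energies are given in electronic energy, unless something else is named; a barrier is counted from the complex of the two partners. Also, by bond order is meant the Wiberg bond order in the IAO basis, by charge the IAO charge. The path runs in one stage. The reacting atoms at the transition state form a ring of five atoms, and the carbonyl group on C7 is s-trans, with its oxygen on the side of its bond to C7 away from the double bond C2-C7.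

Where does the transition state lie? The transition state lies at 34% of the stretch of the path in which the bonds change. How far have the bond changes come there? Judged by how far the bond changes have come at the transition state, 32% on average (under 40% early, over 60% late), the transition state is early; the per cent of the stretch says where it lies on the way, which is another measure. The climb to it comes out as a barrier in electronic energy above the complex of the two partners at B3LYP-D3(BJ)/def2-SVP in the gas phase that comes to 13.6 kcal/mol. Beside it stands a barrier in electronic energy above the complex of the two partners at ωB97M-V/def2-TZVP//B3LYP-D3(BJ)/def2-SVP in the gas phase that comes to 22.8 kcal/mol.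

Look at C6-C2 and O1-C7 at that saddle point. 34% into the stretch of the path in which the bonds change, the electronic energy at B3LYP-D3(BJ)/def2-SVP in the gas phase stands at 13.6 kcal/mol above the complex of the two partners; C6-C2 is 2.10 Å long (bond order 0.45), O1-C7 is 2.39 Å long (0.19).

Which of C6-C2 and O1-C7 has come further at the transition state? At the transition state, C6-C2 is further along than O1-C7. And do these two bonds change together, or one after the other? Along the path O1-C7 lags behind C6-C2. For each bond on its own, C6-C2 reaches half of its change at 36% of the stretch of the path in which the bonds change, and O1-C7 reaches half of its change at 67% of that stretch.

Look once more at C6-C2 and O1-C7. 96% into the stretch of the path in which the bonds change, the electronic energy at B3LYP-D3(BJ)/def2-SVP in the gas phase stands at 21.9 kcal/mol below the complex of the two partners; C6-C2 is 1.55 Å long (bond order 0.98), O1-C7 is 1.59 Å long (0.84).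

The point at 96% of that stretch is not the path's end: its energy stands 13.7 kcal/mol above the minimum at the product end of the path. The calculation gives a reaction energy in electronic energy between the minima at the two ends of the path at B3LYP-D3(BJ)/def2-SVP in the gas phase that comes to -35.6 kcal/mol. A basis as small as def2-SVP describes oxidised sulfur poorly. For steps of this kind the more reliable ωB97M-V/def2-TZVP puts the reaction energy about 4 kcal/mol higher than B3LYP-D3(BJ)/def2-SVP does, which would make it about -32 kcal/mol for this step.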